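`F[C:9]1=[CH:3][CH2:5][N:6]=[N:1][C@H:2]1c1ccccc1>>F/[C:9]([CH:3]=[CH2:5])=[CH:2]\c1ccccc1.[N:6]#[N:1]`

`Cl[C:9]1=[CH:3][CH2:5][N:6]=[N:1][C@@H:2]1c1ccccc1>>Cl/[C:9]([CH:3]=[CH2:5])=[CH:2]\c1ccccc1.[N:6]#[N:1]`

Taken from left to right as drawn, the one reaction is a retro-Diels-Alder loss of dinitrogen from a 3,6-dihydropyridazine to a diene and so is the other.

Apart from the opposite configurations drawn at C2, which do not affect the energies, the single change between the two structures is the group on C9: a fluorine atom in the fluoro member, a chlorine atom in the chloro member. On the left-hand side of each reaction stands one molecule, a six-membered ring with two adjacent nitrogen atoms and a phenyl substituent. On the right-hand side stand two molecules: dinitrogen and an open-chain diene. The dinitrogen is built from N1 and N6. The diene runs from C2, which bears the phenyl group, through C9 and C3 to C5, a methylene end. In both members, C5-N6 breaks and C2-N1 breaks, and these two bonds are gone from the right-hand side. C5-C3 rises to a double bond, C9-C2 rises to a double bond, and C3-C9 drops to a single bond. N1-N6 rises to a triple bond. On the left-hand side the changed group sits on C9, an atom whose bonds change, and next to C2, which loses its bond to N1. It stands further off from C5, N1 and N6. On the right-hand side it sits on C9 of the diene, an inner carbon between C2 and C3.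

A reaction energy is, for both members, the difference between the separate, relaxed molecules of the two sides, left-hand side subtracted from right-hand side; neither the level nor the medium changes: each number is a reaction energy at B3LYP-D3(BJ)/def2-SVP in the gas phase; the four numbers rest on the structures optimised at B3LYP-D3(BJ)/def2-SVP, on which the harmonic frequencies are computed at the same level; lower means more negative or less positive, and a lower member is named only where the two differ by more than 1.0 kcal/mol; the conditions behind a free energy are an ideal gas at 1 atm for each molecule, and 298.15 K; where one molecule becomes two, vibration is traded for the free motion of a further molecule, and the entropy so gained puts the reaction energy in free energy below the electronic one.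

In electronic energy the fluoro member shows a reaction energy of -39.6 kcal/mol, the chloro member one of -37.0 kcal/mol, so that the fluoro member lies 2.6 kcal/mol lower.

In free energy the reaction energy of the fluoro member is -54.1 kcal/mol and that of the chloro member -51.8 kcal/mol; the two differ by 2.3 kcal/mol, with the fluoro member the lower.

The chloro member's reaction energy less the fluoro member's equals the energy of an exchange on paper, in which the chloro member's reaction runs forwards and the fluoro member's backwards.

The fluoro member's reaction energy shifts by -14.5 kcal/mol between electronic energy and free energy; the chloro member's shifts by -14.8 kcal/mol; the difference was +2.6 kcal/mol and becomes +2.3 kcal/mol: a change of 0.3 kcal/mol.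

From 253 reactions of this class 315 pairs were formed and counted: the median sizes are 14.8 kcal/mol for the shift of a reaction energy and 0.4 kcal/mol for the change of a difference; in eight pairs out of ten the change stays at 0.8 kcal/mol or less; a lower member is named in electronic energy in 240 pairs; in free energy that member stays lower in 216, gives way in none, and the call is too close in 24; this pair was itself counted.

Given a further pair from this class, estimate the difference in free energy by the one in electronic energy; eight times out of ten the two lie within 0.8 kcal/mol; in 216 of the 240 ranked pairs the lower member stays the same; for a single reaction energy the median shift is 14.8 kcal/mol, two times the difference's 0.4 kcal/mol or more; the 0.8 kcal/mol reflects how the differences scatter, not how accurate the harmonic treatment is.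

The rule, applied to this pair, misses by 0.3 kcal/mol, within the 0.8 kcal/mol allowed; the ranking is the same both times: the fluoro member lies lower in electronic energy and in free energy.

How often such an estimate holds was counted on some computed cases of the class; for further cases it may hold less often.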